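I start with what is drawn. The step as drawn is `FC(F)(F)[C:9]#[CH:4].Cl[B:8](Cl)[Cl:7]>>FC(F)(F)/[C:9](=[CH:4]/[Cl:7])[B:8](Cl)Cl`. C9 is the alkyne carbon that carries the trifluoromethyl group. C4 is the other alkyne carbon, and it carries one hydrogen. B8 is the boron, with three chlorine atoms on it. Cl7 is one of those three. On the right of the arrow, C9 holds the trifluoromethyl group, C4 and B8. C4 holds C9, Cl7 and its hydrogen. B8 keeps two chlorine atoms. So Cl7 has left boron and sits on carbon.

As drawn, from left to right, this step is a haloboration of an alkyne, boron and the halogen adding to one side over four centres.

Now my list. C9-B8 forms. C4-Cl7 forms. B8-Cl7 breaks. C9-C4 is drawn triple on the left and double on the right. Four atoms carry the change: C9, C4, B8 and Cl7. What I do not know yet is how high the path climbs, where its top lies, and how these bonds move relative to each other.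

Before any number I fix the terms. Energies are given in electronic energy at B3LYP-D3(BJ)/def2-SVP in the gas phase, unless something else is named, and a barrier is counted from the complex of the two partners. The bond orders are of Wiberg's kind, in the IAO basis.

Now the atoms. I look at C9 and B8, then at C4 and Cl7. In the calculation, at 1% of the stretch of the path in which the bonds change the electronic energy at B3LYP-D3(BJ)/def2-SVP in the gas phase is 12.1 kcal/mol above the complex of the two partners, with C9-B8 at 2.47 Å (bond order 0.09), C4-Cl7 at 2.85 Å (0.01), B8-Cl7 at 1.78 Å (1.12).

Next I go to the top of the climb. Where does the transition state lie? The transition state lies at 29% of the stretch of the path in which the bonds change. How high is it? The climb comes out as a barrier of 22.8 kcal/mol in electronic energy above the complex of the two partners at B3LYP-D3(BJ)/def2-SVP in the gas phase. Beside that stands a barrier of 25.7 kcal/mol in electronic energy above the complex of the two partners at ωB97M-V/def2-TZVP//B3LYP-D3(BJ)/def2-SVP in the gas phase.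

I take that height and move on to the bonds at the top. Which has come further at the transition state, C9-B8 or C4-Cl7? C9-B8 is further along than C4-Cl7 at the transition state. And C9-B8 against B8-Cl7? C9-B8 is further along than B8-Cl7 at the transition state. How far have the three bonds come as a group at that point? The three forming and breaking bonds have made 35% of their change in bond order at the transition state, on average: by that measure (under 40% early, over 60% late) it is early; where it lies on the way, in per cent of the stretch, is another measure.

I note the shape of the profile. The path has a single stage.

That leaves the chlorine. Cl7 stands in two of the bonds on my list. Do C4-Cl7 and B8-Cl7 change together, or one after the other? Along the path C4-Cl7 and B8-Cl7 change together.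

I go back to C9, C4, B8 and Cl7 once more. Then, in the computed path, at 99% of the stretch of the path in which the bonds change the electronic energy at B3LYP-D3(BJ)/def2-SVP in the gas phase is 15.2 kcal/mol below the complex of the two partners, with C9-B8 at 1.56 Å (bond order 0.93), C4-Cl7 at 1.76 Å (1.04), B8-Cl7 at 2.78 Å (0.07). At 99% of that stretch the path is not yet at its end: the energy there lies 5.8 kcal/mol above the minimum at the product end of the path. The step has a -21.0 kcal/mol reaction energy in electronic energy between the minima at the two ends of the path at B3LYP-D3(BJ)/def2-SVP in the gas phase.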